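Start with the groups on the atoms that react, as drawn: `C[N-:7][N+:6]#[C:3]c1c(F)c(F)c(F)c(F)c1F.c1csc([CH:9]=[O:4])c1>>C[N:7]1[N:6]=[C:3](c2c(F)c(F)c(F)c(F)c2F)[O:4][C@H:9]1c1cccs1`. As drawn, from left to right, this step is a 1,3-dipolar cycloaddition of a nitrile imine to a carbonyl group. The nitrile imine `C[N-:7][N+:6]#[C:3]c1c(F)c(F)c(F)c(F)c1F` has a chain of three atoms: C3, N6 and N7. A methyl group sits on N7, which carries the formal negative charge. N6, in the middle, carries the formal positive charge and bears no group of its own. It is triply bonded to C3, and C3 bears a pentafluorophenyl ring: a benzene ring with five fluorine atoms, including fluorine on both ring carbons next to the one bonded to C3. The partner `c1csc([CH:9]=[O:4])c1` is an aldehyde. Its carbonyl group is C9 doubly bonded to O4, and C9 carries one hydrogen and a thiophene ring, joined through the ring carbon next to sulfur. The product `C[N:7]1[N:6]=[C:3](c2c(F)c(F)c(F)c(F)c2F)[O:4][C@H:9]1c1cccs1` is one neutral molecule built on a five-membered ring of one oxygen, two nitrogens and two carbons. Two bonds are new: C3-O4 forms between the end carbon of the chain and the carbonyl oxygen, and N7-C9 forms between the nitrogen bearing the methyl group and the aldehyde carbon. No bond is gone outright. C3-N6 drops to a double bond, and O4-C9 drops to a single bond. The formal charges on N6 and N7 are gone. C9 ends up with four different partners, namely N7, O4, hydrogen and the thiophene ring, and the drawing gives it one fixed handedness. The two levels differ in how the energy is computed, not in the structures: the geometries are those of B3LYP-D3(BJ)/def2-SVP; a reaction energy is the difference between the separate, relaxed molecules of the two sides; the energies are electronic, in the gas phase. At B3LYP/def2-SVP this step's reaction energy is -39.0 kcal/mol; at B3LYP-D3(BJ)/def2-SVP it is -45.6 kcal/mol: a shift of -6.6 kcal/mol. Among the 80 steps counted for this class, the same change of level shifts the reaction energy by -6.5 kcal/mol in the median, by -8.6 kcal/mol to -4.4 kcal/mol in eight of ten; not among those counted, this step lies inside that span. For a further step of this class, its reaction energy at B3LYP/def2-SVP less 6.5 kcal/mol stands for the one at B3LYP-D3(BJ)/def2-SVP, usually to within 2.1 kcal/mol, that span's farthest reach from its median; the margin tells how well the one level can stand in for the other in this class, not how accurate either is. This step by the rule: -39.0 kcal/mol less 6.5 kcal/mol comes to -45.5 kcal/mol; at B3LYP-D3(BJ)/def2-SVP the calculation gives -45.6 kcal/mol; the difference, 0.1 kcal/mol, is inside the margin; the rule aside, 6.6 kcal/mol separates the value at B3LYP/def2-SVP from the value at B3LYP-D3(BJ)/def2-SVP.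

How often such an estimate holds was counted on some computed cases of the class; for further cases it may hold less often.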